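The question is which bonds change in the step `C[C:1]#[N+:3][S-:5].CO[C@H](C)[CH:4]=[O:7]>>CO[C@H](C)[C@@H:4]1[C:1](C)=[N:3][S:5][O:7]1` and how high its barrier is.

In `C[C:1]#[N+:3][S-:5]` a methyl group sits on C1, and a triple bond joins C1 to N3, which carries the formal positive charge; S5, bound to N3, carries the formal negative charge. In `CO[C@H](C)[CH:4]=[O:7]` C4 is an aldehyde carbon: it bears one hydrogen and a double bond to O7, and next to it stands a stereocentre that holds a methoxy group and a methyl group.

The step drawn here, read from left to right, is a 1,3-dipolar cycloaddition of a nitrile sulfide to a carbonyl group. This way round is one of two ways in which these two partners could add; calculation alone does not settle which way such partners take in an experiment.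

C1 and S5 are the two ends of the nitrile sulfide, and C4 and O7 are the two atoms of the carbonyl group. The new bond C1-C4 forms between the two carbons, and the new bond S5-O7 forms between sulfur and oxygen. The bond C4-O7 drops to a single bond, and the triple bond C1-N3 becomes a double bond. The product `CO[C@H](C)[C@H:4]1[O:7][S:5][N:3]=[C:1]1C` carries no formal charges and holds a new five-membered ring. In that ring C4 is a new stereocentre, bearing its hydrogen and the side chain.

In this class two molecules meet at the saddle point; level, geometries and harmonic frequencies: B3LYP-D3(BJ)/def2-SVP; ideal gases, 298.15 K, 1 atm each; barriers count from the separated molecules. To the electronic barrier are added the changes in zero-point energy and thermal enthalpy and the entropy term, which is minus the temperature times the change in entropy. This step's barrier goes from 11.0 kcal/mol in electronic energy to 22.5 kcal/mol in free energy: by +11.5 kcal/mol. The entropy term alone comes to +11.0 kcal/mol: at the saddle point two molecules move as one unit, and free motion has turned into vibration. The median of the corrections over 52 counted steps of this class is +13.8 kcal/mol; between +12.3 kcal/mol and +15.1 kcal/mol lie four of five; the step told here lies under that range. Once 13.8 kcal/mol was added, the electronic barrier came within the margin, 1.5 kcal/mol, of the barrier in free energy in at least four of five counted steps; estimate a further step likewise. The rule's answer for this step is 24.8 kcal/mol, the calculated barrier 22.5 kcal/mol; they part by 2.3 kcal/mol: outside the margin.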